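`c12cc(Cl)c(cc1nc([nH]2)[C@@H]1CCCN1c1ncc(c[c:5]1[NH:2][C:3]([C:1](C)(N)C)=[O:4])-c1ccc(cc1)OCC(F)(F)F)Cl` is molecule A. From its dichlorobenzimidazole end, the chain passes through a pyrrolidine ring, whose nitrogen sits on a pyridine ring that also carries a trifluoroethoxyphenyl group. The ring carbon C5, beside the carbon holding that pyrrolidine nitrogen, bears N2; N2 holds H2 and meets the carbonyl carbon C3, which carries O4 and C1, and C1 in turn holds methyl groups and an amino group. `[NH:8]([c:10]1c([OH:14])cc(cc1)Cl)[C:12]([C:11](NNC(=O)c1ccncc1)=[O:9])=[O:7]` is molecule B. From its pyridine end, a carbonyl group and a pair of bonded nitrogens lead to the carbonyl carbon C11 with O9, then to the carbonyl carbon C12 with O7, and on to N8. This nitrogen holds H8 and the ring carbon C10 of a chlorophenol ring, and the hydroxyl group on the carbon beside C10 ends in H14. Each shows a rotation around the carbon-nitrogen bond of an N-aryl amide. At both axes the nitrogen holds a hydrogen and a ring carbon, and the carbonyl carbon holds an oxygen. The remaining neighbour differs: C1 in molecule A is a saturated carbon, whereas C11 in molecule B is another carbonyl carbon, and its O9 stands in the chain beside C12. Behind the structures and energies stands OrbMol v2 (a neural network potential). The side of O4 of molecule A is held by C5 in the form it leaves and by H2 in the form it reaches. C3-N2 of molecule A is 1.37 Å in the form it leaves, 1.45 Å in the transition structure and 1.38 Å in the form it reaches. C1-C3 of molecule A turns as well on the way, and N2-C5 of molecule A turns as well on the way. The scale is gas-phase electronic energy, from the starting form. The path crosses a 12.7 kcal/mol barrier for molecule A, and the step of molecule A ends 2.4 kcal/mol above its start. One starting conformer of each molecule was followed. The side of O7 of molecule B is held by C10 in the form it leaves and by H8 in the form it reaches. The dihedral angle O7-C12-N8-H8 of molecule B goes from about 175° in the form it leaves to 75° in the transition structure and to about 0° in the form it reaches. At the transition state the torsion angle O7-C12-N8-C10 of molecule B comes to -57°; it is about 5° in the form it leaves and about -155° in the form it reaches. At the transition state C10 and H8 of molecule B straddle the carbonyl plane and lean toward O7. In the form it leaves C12-N8 of molecule B is 1.35 Å, at the transition state 1.42 Å, in the form it reaches 1.35 Å. OrbMol v2 was fitted to ωB97M-V in def2-TZVPD. At the transition state the sum of the three bond angles at N8 of molecule B comes to about 340°; it is 359° in the form it leaves and 356° in the form it reaches. C12-O7 of molecule B reads 1.20 Å at the saddle point, against 1.21 Å in the form it leaves and 1.21 Å in the form it reaches, and C12-C11 of molecule B is 1.53 Å at all three points. The carbonyl oxygen O9 meets both hydrogens along the way. The distance H8···O9 of molecule B is 2.2 Å in the form it leaves, 3.4 Å at the saddle point and 3.9 Å in the form it reaches. In the form it leaves the contact H14···O9 of molecule B is 3.8 Å, at the saddle point 2.1 Å, in the form it reaches 1.9 Å. C11-C12 of molecule B turns as well on the way, and a turn about N8-C10 of molecule B comes with the motion. The twist about C11-C12 (zero when flat) of molecule B is about 0° in the form it leaves, about 15° at the saddle and about 35° in the form it reaches. The path demands a climb of 17.8 kcal/mol to the saddle point for molecule B. One way over the top was computed for each molecule, and others may exist. The end of molecule B lies 3.5 kcal/mol above the start, which leaves 14.3 kcal/mol for the reverse step of molecule B. Molecule A passes over a barrier 5.1 kcal/mol lower than that of molecule B. Molecule A carries a benzimidazole and a pyrrolidine ring, and molecule B a hydroxyl group and a pair of bonded nitrogens. The molecules differ in more than the groups next to the axis.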